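`CC(C)/[CH:5]=[S+:9]/[O-:4].FC(F)(F)[C:7]#[CH:3]>>CC(C)[C@H:5]1[S:9][O:4][C:7](C(F)(F)F)=[CH:3]1`

`O=[N+]([O-])c1ccc(/[CH:5]=[S+:9]/[O-:4])cc1.FC(F)(F)[C:7]#[CH:3]>>O=[N+]([O-])c1ccc([C@H:5]2[S:9][O:4][C:7](C(F)(F)F)=[CH:3]2)cc1`

Taken from left to right as drawn, the one reaction is a 1,3-dipolar cycloaddition of a sulfine (a thiocarbonyl oxide) to an alkyne and so is the other.

The isopropyl member and the 4-nitrophenyl member share the same alkyne, with a hydrogen on C3 and a trifluoromethyl group on C7. They also share the same sulfur-oxygen unit: C5 is double-bonded to S9, and S9 carries O4, with a positive formal charge on S9 and a negative one on O4. On the left-hand side of each member stand two separate molecules, the sulfine and the alkyne, with C3 and C7 joined by a triple bond. On the right-hand side stands one molecule, built on a five-membered ring that runs C5, S9, O4, C7, C3 and back to C5. The right-hand side has two bonds that the left-hand side lacks: C5-C3 is a new bond, and O4-C7 is a new bond. No pair of atoms bonded on the left-hand side stands unbonded on the right-hand side. C5-S9 drops to a single bond, and C3-C7 drops to a double bond. The formal charges on S9 and O4 are gone.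

One group is changed. In the isopropyl member, C5 carries an isopropyl group, bonded through its central carbon. In the 4-nitrophenyl member, C5 carries a 4-nitrophenyl group, bonded through a ring carbon, with the nitro group on the opposite carbon of that benzene ring. On both sides of each member the group sits directly on C5, an atom whose bonds change.

Only the level changes; the reaction energies stay electronic and in the gas phase; which member has the lower, that is the more negative, reaction energy is said only for differences above 1.0 kcal/mol; for both members the reaction energy is taken between the separate, relaxed molecules of the two sides, right-hand side less left-hand side; at neither level is a structure relaxed again: reactants and products stand as optimised at B3LYP-D3(BJ)/def2-SVP.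

For the reaction energy at B3LYP/def2-SVP the calculation returns -63.1 kcal/mol for the isopropyl member and -59.1 kcal/mol for the 4-nitrophenyl member, so that the isopropyl member lies 4.0 kcal/mol lower.

At B3LYP-D3(BJ)/def2-SVP the isopropyl member shows a reaction energy of -70.5 kcal/mol, the 4-nitrophenyl member one of -65.8 kcal/mol: a difference of 4.7 kcal/mol, and the isopropyl member lies lower.

Subtracting the isopropyl member's reaction energy from the 4-nitrophenyl member's gives the energy of a formal exchange: the 4-nitrophenyl member's reaction forwards, the isopropyl member's backwards.

Putting B3LYP-D3(BJ)/def2-SVP in place of B3LYP/def2-SVP shifts the isopropyl member's reaction energy by -7.4 kcal/mol and the 4-nitrophenyl member's by -6.7 kcal/mol; that takes the difference from +4.0 kcal/mol to +4.7 kcal/mol: a change of 0.7 kcal/mol.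

From 461 reactions of this class 566 pairs were formed and counted: 0.7 kcal/mol is the median size of a difference's change, 8.4 kcal/mol that of a reaction energy's shift; in eight pairs out of ten the change is 1.3 kcal/mol or less; ranking is possible at B3LYP/def2-SVP for 429 pairs: at B3LYP-D3(BJ)/def2-SVP the ranking comes out the same in 390, opposite in 1, too close to call in 38; this pair was itself counted.

On a further pair from this class, no correction is applied: the difference at B3LYP/def2-SVP is taken over at B3LYP-D3(BJ)/def2-SVP, and eight times out of ten that misses by 1.3 kcal/mol or less; the lower member stays the lower in 390 of 429 pairs that can be ranked; the 0.7 kcal/mol of a difference compares with 8.4 kcal/mol for a reaction energy on its own: at least double; what is measured is the change of level, not the error of either level.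

Held against that rule, this pair's difference changes by 0.7 kcal/mol, within the rule's 1.3 kcal/mol; the ranking is the same both times: the isopropyl member lies lower at B3LYP/def2-SVP and at B3LYP-D3(BJ)/def2-SVP.

How often such an estimate holds was counted on some computed cases of the class; for further cases it may hold less often.

Oxidised sulfur needs a larger basis than def2-SVP. On the same geometries the more reliable ωB97M-V/def2-TZVP gives reaction energies of -57.6 kcal/mol for the isopropyl member and -56.5 kcal/mol for the 4-nitrophenyl member.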